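`COC(OC)/[C:7](=[CH:4]/[CH:8]=[CH2:6])[CH:5]=[CH2:9]`

The dimethoxymethyl group, a carbon that carries two methoxy groups and one hydrogen, sits on C7 of the open-chain triene in `COC(OC)/[C:7](=[CH:4]/[CH:8]=[CH2:6])[CH:5]=[CH2:9]>>COC(OC)[C:7]1=[CH:5][CH2:9][CH2:6][CH:8]=[CH:4]1`. The chain runs C9, C5, C7, C4, C8, C6, and C7 is its one substituted carbon. C5 and C4 are the neighbours of C7 along the chain, and each bears one hydrogen. C8 also bears one hydrogen and stands between C4 and the chain end C6. The two chain ends, C6 and C9, are methylene ends, each with two hydrogens. The atoms that are to be joined carry hydrogen alone: the group stands on an inner carbon of the chain, with C5 between it and C9, and with C4 and C8 between it and C6. The product, `COC(OC)[C:7]1=[CH:5][CH2:9][CH2:6][CH:8]=[CH:4]1`, is a cyclohexadiene that bears the dimethoxymethyl group on a ring carbon of its diene unit. The step drawn here, read from left to right, is a 6 pi electrocyclic ring closure. The reactant holds three double bonds in the chain: C5-C9, C4-C7 and C6-C8. The one new bond is C6-C9, which joins the two methylene ends, so a six-membered ring closes. Read around the ring, the atoms of the product are C7, C5, C9, C6, C8 and C4. C5-C9 drops to a single bond, and C6-C8 drops to a single bond. C4-C7, the central double bond of the triene, also drops to a single bond. C7-C5 rises to a double bond, and C8-C4 rises to a double bond. The product therefore has two double bonds, linked through the single bond C4-C7, and the ring holds two adjacent methylene carbons, C6 and C9. Each of these keeps its two hydrogens, and C4, C5 and C8 each keep their one hydrogen, so no hydrogen moves in this step. The dimethoxymethyl group stays on C7, which now belongs to the ring and to the double bond C7-C5, and the bonds within the group stay as drawn.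
How far a bond has come means the share that it has made of its change in Wiberg bond order between the path's two ends; energies are electronic, at B3LYP-D3(BJ)/def2-SVP, in the gas phase, counted from the minimum at the reactant end of the path. The barrier comes to 18.6 kcal/mol, the reaction energy to -27.7 kcal/mol. At the saddle point C6-C9 measures 2.28 Å (bond order 0.41). The 174 steps of its class, computed alike, have a median of 40% for how far the forming bond has come at the saddle point, and eight of ten lie between 37% and 41%; here it is 41%: this step lies at the upper edge of that span, within a point of its end. Cut in two at their median reaction energy, -22.7 kcal/mol, these steps part so: the more downhill half has its saddle points at a median of 41%, the other half at 39%: 2 points apart, the more downhill half the further along, but step by step the tie is weak (a correlation of -0.45 between reaction energy and progress; short of -0.50): in this class the two halves do not part clearly; this step is of the more downhill half. Three classes, computed alike and ordered by their median reaction energies, each with that median and, behind it, the median of how far the bonds have come at its saddle points: 258 steps of the kind a 1,3-dipolar cycloaddition of an azomethine ylide to an alkene: -43.0 kcal/mol, 27%; this step's own class, 174 steps: -22.7 kcal/mol, 40%; 128 steps of the kind a loss of dihydrogen from a five-membered ring (a 1,4-elimination across the ring): +10.1 kcal/mol, 47%. Within 3 points of the median of this step's class: there lie eight of ten or more of its steps, and so much a next step of the class has to allow for.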